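`CC(=O)OC[C:7]1=[CH:4][C@H:9](C)[S:8](=O)(=O)[CH2:5]1>>CC(=O)OC[C:7](/[CH:4]=[CH:9]/C)=[CH2:5].O=[S:8]=O`

`C[C@@H:9]1[CH:4]=[C:7](Cl)[CH2:5][S:8]1(=O)=O>>C/[CH:9]=[CH:4]/[C:7](Cl)=[CH2:5].O=[S:8]=O`

Each of the two reactions drawn here, read from left to right, is a cheletropic loss of sulfur dioxide from a 3-sulfolene to a diene.

The change from one structure to the other is the group on C7: an acetoxymethyl group in the acetoxymethyl member, a chlorine atom in the chloro member. Each reactant is a five-membered cyclic sulfone with a methyl substituent and one carbon-carbon double bond in the ring. The ring runs from the sulfur atom S8, which bears two oxygen atoms, through the methylene carbon C5 to C7, across the double bond to C4, and on to C9, which bears the methyl group and is bonded back to S8. In both members two bonds break, C9-S8 and C5-S8, and the sulfur atom leaves the ring. C4-C7 drops to a single bond. C7-C5 rises to a double bond, and so does C9-C4. The varied group sits on C7, the direct neighbour of C5, one of the two carbons that lose their bond to sulfur; C4 stands between C7 and C9, the other such carbon. The products of each member are sulfur dioxide, which holds S8 and its two oxygen atoms, and an open-chain conjugated diene with the carbon chain C5, C7, C4, C9. This diene has a terminal methylene group at C5, the varied group on C7, the methyl group on C9 and a trans double bond between C4 and C9.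

A gap is called only where it is larger than 1.0 kcal/mol; no structure is optimised anew for either level: the geometries are those of B3LYP-D3(BJ)/def2-SVP; the zero of both barriers is the reactant at its lowest located minimum; the numbers compared are electronic energies in the gas phase.

The acetoxymethyl member's barrier stands at 16.2 kcal/mol and the chloro member's at 19.2 kcal/mol at B3LYP-D3(BJ)/def2-SVP; between the two lies a gap of 3.0 kcal/mol, the acetoxymethyl member being the lower.

The barriers at B3LYP-D3(BJ)/def2-TZVP are 22.2 kcal/mol for the acetoxymethyl member and 23.3 kcal/mol for the chloro member, a gap of 1.1 kcal/mol with the acetoxymethyl member as the lower.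

The acetoxymethyl member's barrier moves by +6.0 kcal/mol from B3LYP-D3(BJ)/def2-SVP to B3LYP-D3(BJ)/def2-TZVP, the chloro member's by +4.1 kcal/mol; the gap between the two, counted as the chloro member's barrier less the acetoxymethyl member's, changes from +3.0 kcal/mol to +1.1 kcal/mol, by 1.9 kcal/mol.

For the 397 pairs counted in this class, which 293 reactions make up, the same change of level moves a barrier by 5.1 kcal/mol in the median and a pair's gap by 0.5 kcal/mol, sizes without sign; eight of ten gaps move by 1.2 kcal/mol or less; 225 of the pairs have a gap that is called at B3LYP-D3(BJ)/def2-SVP: at B3LYP-D3(BJ)/def2-TZVP the order is kept in 183 of these, turned round in none and too close to call in 42; the count holds this pair too.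

When a further pair of the class is taken up, the gap at B3LYP-D3(BJ)/def2-SVP stands for the gap at B3LYP-D3(BJ)/def2-TZVP, give or take 1.2 kcal/mol in eight cases of ten; against a gap's 0.5 kcal/mol, a barrier's own median move is 5.1 kcal/mol: twice as much or more; what is counted is how the change of level carries through a pair, not the error of either level.

The gap of this pair moves by 1.9 kcal/mol, which lies beyond the 1.2 kcal/mol of eight in ten; the order of the two holds, with the acetoxymethyl member the lower at B3LYP-D3(BJ)/def2-SVP as at B3LYP-D3(BJ)/def2-TZVP.

How often such an estimate holds was counted on some computed cases of the class; for further cases it may hold less often.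

The barriers are better taken from ωB97M-V/def2-TZVP, which on the same geometries gives 30.7 kcal/mol for the acetoxymethyl member and 32.4 kcal/mol for the chloro member.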